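The starting material `CC[O:9][C@:5]1(CC2CCCC2)[N:3]=[N:7]1` is built around a three-membered ring. Its ring carbon, C5, bears an ethoxy group through O9 and a cyclopentylmethyl group, and its remaining two bonds run to N3 and N7, the two nitrogen atoms joined to one another within the ring. Neither nitrogen carries a further group. The whole step reads `CC[O:9][C@:5]1(CC2CCCC2)[N:3]=[N:7]1>>CC[O:9][C:5]CC1CCCC1.[N:3]#[N:7]`. The step drawn here, read from left to right, is a loss of dinitrogen from a diazirine to a carbene. Two bonds break, C5-N3 and C5-N7, and none forms. N3-N7 is drawn double on the left and triple on the right, and on the right C5 has just two neighbours: O9 and the methylene carbon of the side chain. The drawing settles which bonds go. It leaves open how the two ring bonds stretch, how far each has come at the saddle point, and what happens meanwhile between C5 and its oxygen.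

How long are the two ring bonds to begin with? The reactant has a C5-N3 distance of 1.46 Å at the reactant end of the path and a C5-N7 distance of 1.45 Å. And at the saddle point? The optimised structure has lengths of 2.02 Å for C5-N3 and 1.71 Å for C5-N7 at the transition state. For the bonding itself, the bond orders are of Wiberg's kind, in the IAO basis and the charges are IAO charges, at B3LYP-D3(BJ)/def2-SVP. Here the bond order of C5-N7 at the transition state, 0.68, is larger than that of C5-N3, 0.52. How far has each ring bond travelled? In the calculation, C5-N3 has covered 44% of the way to its product bond order at the transition state, and C5-N7 has covered 27% of the way to its product bond order. The two breaking bonds have made 36% of their change in bond order on average, and this is an early transition state. Along the path the bonds change in one stage.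

What of the two bonds drawn unbroken, N3-N7 and O9-C5? The transition state has a bond order of 2.31 for N3-N7 at the transition state and a bond order of 1.26 for O9-C5. Does the carbon itself change in charge on the way there? The computed charges place C5 with a charge of 0.34 e at the reactant end of the path and C5 with a charge of 0.16 e at the transition state.

How high is the climb to this point, and where does the step end? Unless the sentence names something else, read every energy as electronic energy at ωB97M-V/def2-TZVP on geometries from B3LYP-D3(BJ)/def2-SVP in the gas phase and every barrier as measured from the minimum at the reactant end of the path. The path to the transition state carries a 29.0 kcal/mol barrier in electronic energy above the minimum at the reactant end of the path at ωB97M-V/def2-TZVP//B3LYP-D3(BJ)/def2-SVP in the gas phase. The step ends with a reaction energy of -3.7 kcal/mol in electronic energy between the minima at the two ends of the path at ωB97M-V/def2-TZVP//B3LYP-D3(BJ)/def2-SVP in the gas phase.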